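`C/N=[CH:5]/[CH:6](O)[C:3](N)=[CH2:2]`

The ring of atoms in which the bonds change has four members at the saddle point, C2, C3, C6 and C5, in this reaction: `C/N=[CH:5]/[CH:6](O)[C:3](N)=[CH2:2]>>C/N=[CH:5]\[CH2:2]/[C:3](N)=[CH:6]\O`. What changes in this step is this: a carbon-carbon bond forms, a carbon-carbon bond breaks, a carbon-carbon single bond becomes a double bond and a carbon-carbon double bond becomes a single bond; the class of this step holds steps that start from one molecule, taken from two public data sets and computed anew, that share one pattern of such changes with it. The sorting looks at the changing bonds and at which of them share an atom, at nothing beyond in the molecule; the members hold up to 10 non-hydrogen atoms.

The starting molecule is an open chain with no ring in it. C6 bears a hydroxyl group and one hydrogen, and it links two units. On one side stands C5, the carbon of an imine, with one hydrogen on it and a methyl group on the imine nitrogen. On the other side stands C3, which bears an amino group and is double-bonded to the methylene end C2. The three carbons C2, C3 and C6 form the chain across which C5 changes partner: C6-C5 breaks and C2-C5 forms. In the same step C3-C6 rises to a double bond and C2-C3 drops to a single bond. New in the product are the C2-C5 bond and the C3-C6 double bond: C2 is now a methylene group between C5 and C3, and the new double bond has the amino group on C3 and the hydroxyl group on C6. The imine is drawn with its methyl group trans to C6 in the reactant and cis to C2 in the product.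

In this class one molecule passes through the saddle point; level, geometries and harmonic frequencies: B3LYP-D3(BJ)/def2-SVP, gas phase; both barriers count from the minimum at the reactant end of the path. The zero-point energy is the vibrational energy left at absolute zero; the saddle point's share less the starting point's is added to the electronic barrier. With zero-point energy the barrier of this step reads 67.2 kcal/mol, in electronic energy 69.5 kcal/mol: they differ by the correction, -2.3 kcal/mol. -2.6 kcal/mol is the median correction over 812 of the class's steps, and -3.5 kcal/mol to -1.4 kcal/mol holds four in five of them; the step told here lies inside that range. For a further step of the class: its electronic barrier less 2.6 kcal/mol, margin 1.2 kcal/mol: enough in at least four of five counted steps. Here: 66.9 kcal/mol with the median correction, 67.2 kcal/mol by the calculation: 0.3 kcal/mol apart, inside the margin.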